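Reading `C[SiH:7](C)[C:9](c1cccc(C#N)c1)=[O:3]>>C[SiH:7](C)[O:3][C:9]c1cccc(C#N)c1` from the reacting atoms outward: Si7 on the left bears two methyl groups and one hydrogen, and its fourth bond runs to C9. C9 is the carbonyl carbon, double-bonded to O3, and its remaining bond goes to a benzene ring. That ring has a cyano group at the meta position relative to C9. As drawn, from left to right, this step is a 1,2-shift of silicon from carbon to oxygen in an acylsilane.

The left-hand molecule is a neutral acylsilane. The right-hand molecule is a neutral siloxycarbene. Si7-O3 is the new bond, and Si7-C9 is gone. One bond forms and one breaks, both at silicon. Si7 has four bonds on both sides, with oxygen in the place that carbon held. C9-O3 drops to a single bond. O3 is terminal on the left; on the right it has two neighbours, Si7 and C9. C9 on the right is drawn with two bonds, one to O3 and one to the ring carbon, and it bears no hydrogen. That two-bonded carbon is the carbene centre. Counting the double bond twice, C9 holds four bonds on the left.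

Each reaction energy is taken between the reactant and the product, each at its lowest located minimum; all energies are electronic energies in the gas phase; the geometries come from B3LYP-D3(BJ)/def2-SVP and stay the same at both levels. For this step the calculation gives a reaction energy of 30.5 kcal/mol at B3LYP-D3(BJ)/def2-SVP and of 26.9 kcal/mol at B3LYP-D3(BJ)/def2-TZVP; that is a shift of -3.6 kcal/mol. In this class, with 105 steps counted, the same change of level shifts the reaction energy by -3.7 kcal/mol in the median, by -4.2 kcal/mol to -3.3 kcal/mol in eight of ten; among those counted, this step lies inside that span. Given a further step of the class, its reaction energy at B3LYP-D3(BJ)/def2-SVP less 3.7 kcal/mol stands for the one at B3LYP-D3(BJ)/def2-TZVP, usually to within 0.5 kcal/mol (how far the span above reaches from its median); the margin tells how well the one level can stand in for the other in this class, not how accurate either is. For this step the rule yields 30.5 kcal/mol less 3.7 kcal/mol, that is 26.8 kcal/mol; at B3LYP-D3(BJ)/def2-TZVP the calculation gives 26.9 kcal/mol; 0.1 kcal/mol apart, inside the margin.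

How often such an estimate holds was counted on some computed cases of the class; for further cases it may hold less often.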